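Which bonds have to be made and broken in `Clc1cccc([C:8]2=[CH:4][C@H:7]3[CH:6]=[CH:2][C@@H:10]2[CH2:1][CH2:5]3)c1>>Clc1cccc(-[c:8]2[cH:4][cH:7][cH:6][cH:2][cH:10]2)c1.[CH2:1]=[CH2:5]`?

Two bonds have to break, C7-C5 and C10-C1, and C1-C5 rises to a double bond; no new bond joins two atoms that were apart. As drawn, from left to right, this step is a retro-Diels-Alder loss of an alkene from a bicyclooctadiene to an arene.

The reactant has two bridgehead carbons, C7 and C10, each with one hydrogen, and three two-carbon bridges run between them. One bridge is the double bond C4-C8, the second is the double bond C2-C6, and the third is the saturated pair C5 and C1, both methylene groups. C8 carries the chlorophenyl group, with its chlorine meta to the bond to C8, and C4, C2 and C6 each carry one hydrogen. The two breaking bonds have different surroundings as drawn: C10 is bonded directly to C8, while C7 reaches C8 through C4. The six atoms C8, C4, C7, C6, C2 and C10 form a six-membered ring in the reactant, and that ring becomes the new benzene ring of `Clc1cccc(-[c:8]2[cH:4][cH:7][cH:6][cH:2][cH:10]2)c1`, a biphenyl with the chlorine on its other ring. C7-C4, C7-C6, C8-C10 and C10-C2, drawn single in the reactant, gain double-bond character, whereas C4-C8 and C2-C6 give up part of theirs. C1 and C5 leave as ethylene, `C=C`.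

Nothing was optimised in a solvent model: the gas-phase geometries are kept, and the energy in such a model is computed on them as they are; as its zero a barrier has the reactant at its lowest located minimum; the barriers told here are electronic energies, all at B3LYP-D3(BJ)/def2-SVP. This step's barrier stands at 29.5 kcal/mol in the gas phase and at 29.3 kcal/mol in a conductor-like polarizable continuum model of toluene: a change of -0.2 kcal/mol. Across the 158 steps counted in this class, a median shift of -0.4 kcal/mol is found, and a span of -0.6 kcal/mol to -0.1 kcal/mol for eight of ten; this step is one of the counted; it lies within that span. Where a further step of this class comes in, to get the barrier in the conductor-like model of toluene, take 0.4 kcal/mol off the one in the gas phase; the margin on that is 0.3 kcal/mol, the span's greatest distance from the median; no error of a continuum model is in that margin, only the spread of the shift; the margin of this class is larger than half of its median shift (0.3 kcal/mol against 0.4 kcal/mol): in eight of ten counted steps the barrier shifts the same way, by -0.6 kcal/mol at one end and -0.1 kcal/mol at the other. On the present step 29.5 kcal/mol less 0.4 kcal/mol comes out at 29.1 kcal/mol; in the conductor-like model of toluene the calculation finds 29.3 kcal/mol, so that 0.2 kcal/mol lies between the two, inside the margin; with nothing taken off the gap would be the same, 0.2 kcal/mol.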